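Bonds to track in `CC(=O)OC[C:7]1=[C:5](C(F)(F)F)[CH2:8][S:9](=O)(=O)[CH2:2]1>>CC(=O)OC[C:7]([C:5](C(F)(F)F)=[CH2:8])=[CH2:2].O=[S:9]=O`: C8-S9 and C2-S9, both of which break. C8-C5 rises to a double bond, C7-C2 rises to a double bond, and C5-C7 drops to a single bond. No new bond joins two atoms that were apart in the reactant.

As drawn, from left to right, this step is a cheletropic loss of sulfur dioxide from a 3-sulfolene to a diene.

The reactant `CC(=O)OC[C:7]1=[C:5](C(F)(F)F)[CH2:8][S:9](=O)(=O)[CH2:2]1` is a five-membered ring of C7, C5, C8, S9 and C2, with its one carbon-carbon double bond between C7 and C5. S9 is a sulfone sulfur: it carries two oxo oxygens and the two ring carbons C8 and C2, and both of those carbons are methylene groups. The two alkene carbons carry different groups. C5 bears a trifluoromethyl group, and C8 is its methylene neighbour. C7 bears an acetoxymethyl group, a methylene linked through oxygen to an acetyl carbonyl, and C2 is its methylene neighbour. Neither substituent has a bond on the list of changes: the ester group and the trifluoromethyl group come through as drawn, and no hydrogen moves. What is new in the open-chain diene `[CH2:2]=[C:7](COC(C)=O)[C:5](=[CH2:8])C(F)(F)F` is the pair of terminal methylene ends, C8 and C2, each double-bonded to its neighbour, with C5 and C7 joined by a single bond between the two alkene units. The sulfur leaves with both its oxygens as sulfur dioxide, `O=S=O`.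

Both barriers are electronic energies in the gas phase, counted from the reactant at its lowest located minimum, on geometries from B3LYP-D3(BJ)/def2-SVP. This step's barrier reads 22.6 kcal/mol at B3LYP-D3(BJ)/def2-SVP and 36.5 kcal/mol at ωB97M-V/def2-TZVP, a move by +13.9 kcal/mol. In its class, 477 steps computed alike, the same change comes to +14.2 kcal/mol in the median and to between +13.2 kcal/mol and +15.4 kcal/mol in eight of ten: this step lies inside that span. For a next step of this class computed alike: add the class's median to the barrier at B3LYP-D3(BJ)/def2-SVP and allow for 1.2 kcal/mol: so near the sum came to the barrier at ωB97M-V/def2-TZVP in eight of ten or more of these steps. Tried on this step: 36.8 kcal/mol expected, 36.5 kcal/mol found at ωB97M-V/def2-TZVP: off by 0.3 kcal/mol, inside the allowance.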